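`O=[CH:7][CH2:3][CH:6]1C[CH2:8]1`

The bonds of this step change inside a ring of four atoms at the saddle point, C3, C6, C7 and C8, and the reaction as drawn is `O=[CH:7][CH2:3][CH:6]1C[CH2:8]1>>O=[CH:7][CH2:8]C[CH:6]=[CH2:3]`. A carbon-carbon bond forms, two carbon-carbon bonds break and a carbon-carbon single bond becomes a double bond: this pattern the step shares with the other members of its class, steps that start from one molecule, all from two public data sets, all recomputed at one level. For the class it counts which bonds change and which of them share an atom, nothing else in the molecule; no member has more than 10 non-hydrogen atoms.

The starting material is cyclopropylacetaldehyde, with five carbons and one oxygen. C7 is the aldehyde carbon: it carries the oxygen, one hydrogen and a link to the methylene carbon C3. C3 bears two hydrogens and is also joined to C6. C6 is the substituted corner of a three-membered ring; it bears one hydrogen, and the ring is completed by an unlabelled methylene carbon and by C8, a methylene carbon with two hydrogens. In the step, C7-C3 breaks and C7-C8 forms, so the aldehyde carbon changes partner from C3 to C8. C6-C8 breaks, which opens the three-membered ring. C3-C6 rises to a double bond. The product is an open-chain aldehyde with no ring, and what is new in it is the bond from the aldehyde carbon to C8 and a double bond at the chain end. C3 is now a terminal methylene carbon with two hydrogens, C6 an alkene carbon with one hydrogen, and C8 bears the aldehyde group and two hydrogens.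

The two barriers are taken from the minimum at the reactant end of the path; one level serves throughout, B3LYP-D3(BJ)/def2-SVP, for geometries and harmonic frequencies too; free energies are for an ideal gas at 1 atm, 298.15 K; in this class one molecule passes through the saddle point. To reach a free energy of activation the electronic barrier is corrected for zero-point energy, for thermal enthalpy and, through minus the temperature times its change, for entropy. In free energy the barrier of this step reads 67.8 kcal/mol, in electronic energy 68.7 kcal/mol: they differ by the correction, -0.9 kcal/mol. Four in five of 406 counted steps of the class show a correction from -3.5 kcal/mol to -1.0 kcal/mol, median -2.1 kcal/mol; this step's correction lies over that range. An estimate for a further step of the class: its electronic barrier with 2.1 kcal/mol taken off, give or take 1.4 kcal/mol; at least four counted steps in five bear that out. What the median correction gives here, 66.6 kcal/mol, misses the computed 67.8 kcal/mol by 1.2 kcal/mol: inside the margin; the margin is the longer of that range's two sides from the median, so a step beyond the end nearer the median can still lie inside it.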